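`[CH:1]#[N+:6][O-:5].CS[CH:2]=[CH2:9]`

Both reactions use the same alkene partner, `[CH2:9]=[CH:2]SC`, and in both a nitrile oxide adds across its carbon-carbon double bond. C2 of the alkene carries the methylthio group, and C9 is its methylene end. Two bonds form in each reaction, C1-C2 and O5-C9, and a ring of five atoms closes through C1, N6, O5, C9 and C2. C2-C9 drops to a single bond, and C1-N6, drawn as a triple bond in the reactant, is drawn as a double bond in the product. N6 and O5 stay joined in the ring, and the methylthio group stays on C2, next to C1.

The one change lies on the other partner. `[CH:1]#[N+:6][O-:5]` has a hydrogen on C1, and `[O-:5][N+:6]#[C:1]Br` has a bromine there. The varied group sits directly on a reacting atom: C1 is bonded to N6 and is one end of the new bond to C2. O5, the other reacting end of this partner, stands two bonds away from C1, through N6. What does this exchange on C1 do to the barrier? How far has each new bond come at the transition state, how evenly do the two bonds change, and where does each step end?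

What follows is electronic energy at ωB97M-V/def2-TZVP on geometries from B3LYP-D3(BJ)/def2-SVP in the gas phase wherever nothing else is named, with each barrier counted from the separated molecules. From the hydrogen member to the bromo member the barrier in electronic energy above the separated molecules at ωB97M-V/def2-TZVP//B3LYP-D3(BJ)/def2-SVP in the gas phase goes down by 4.7 kcal/mol, from 17.9 kcal/mol to 13.2 kcal/mol.

Now the two saddle points. In each, the reacting atoms form a ring of five atoms. By bond order is meant the Wiberg bond order in the IAO basis, at B3LYP-D3(BJ)/def2-SVP. The bond to ask about is the one that ends on the substituted carbon, C1-C2. In the calculation, C1-C2 has made 33% of its change in bond order at the transition state of the hydrogen member, and C1-C2 has made 28% of its change in bond order at the transition state of the bromo member. The second new bond joins O5 to the methylene end C9, and the same question goes to this bond and to the mean of the two forming bonds. The two members are about the same in the mean share of their change in bond order that the two forming bonds have made and the share of its change in bond order that O5-C9 has made, all at the transition state. Along the reaction path, the transition state is early in both members. How evenly do the two new bonds develop in each member? On this point, the synchronicity at the transition state of the bromo member, 0.94, is larger than that at the transition state of the hydrogen member, 0.87.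

Each step ends in its ring, `CS[C@H:2]1[CH:1]=[N:6][O:5][CH2:9]1` for the hydrogen member and `CS[C@@H:2]1[CH2:9][O:5][N:6]=[C:1]1Br` for the bromo member, where bromine is still on C1. For these two products, the reaction energy in electronic energy between the separate, relaxed molecules of the two sides at ωB97M-V/def2-TZVP//B3LYP-D3(BJ)/def2-SVP in the gas phase for the hydrogen member, -47.0 kcal/mol, is higher than that for the bromo member, -55.5 kcal/mol. Finally, the barrier in electronic energy above the separated molecules at B3LYP-D3(BJ)/def2-SVP in the gas phase for the hydrogen member, 13.4 kcal/mol, is higher than that for the bromo member, 8.0 kcal/mol.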